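How far along its path does the saddle point of this step lie, and does it go with the others of its class?

The bonds that have to be made and broken can all be read off the reaction as drawn: `CN(C)/[CH:1]=[CH:10]/C#N.C[C:2](=[O:6])[O:3][OH:5]>>CN(C)[C@@H:1]1[C@@H:10](C#N)[O:5]1.C[C:2]([OH:6])=[O:3]`.

As drawn, from left to right, this step is an epoxidation of an alkene by a peracid (the Prilezhaev reaction).

Let us go through it patiently, starting on the left, where two molecules stand. The one with the labels C1 and C10 is an alkene: those two carbons are joined by a double bond, and each carries one hydrogen. C1 bears a dimethylamino group, a nitrogen with two methyl groups, and that nitrogen is bonded straight to C1. C10 bears a cyano group, whose carbon is bonded straight to C10. The other molecule is peracetic acid. Its C2 carries a methyl group, a double bond to O6 and a single bond to O3; O3 is bonded to O5, and O5 holds H5.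

Now take the changes bond by bond. O5 is the atom that moves across to the alkene. C1-O5 forms and C10-O5 forms, which gives O5 two new bonds to carbon. O5-O3 breaks, which parts O5 from the rest of the peracid. O5-H5 breaks too, and H5-O6 forms: the hydrogen passes from O5 to O6. That makes three bonds that form and two that break.

Three further bonds change their order. C1-C10 drops to a single bond. O3-C2 rises to a double bond, and C2-O6 drops to a single bond. The two oxygens on C2 trade roles as drawn: O6, doubly bonded on the left, carries the hydrogen on the right, and O3, singly bonded on the left, is the doubly bonded one on the right.

Two products stand on the right. The epoxide is a three-membered ring of C1, C10 and O5, and it keeps what the alkene carried: the dimethylamino group on C1, the cyano group on C10, one hydrogen on each. The second product is acetic acid, with its methyl group still on C2. All of these changes belong to this one step, with no intermediate drawn between the two sides.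

How far a bond has come means the share that it has made of its change in Wiberg bond order between the path's two ends; energies are electronic, at B3LYP-D3(BJ)/def2-SVP, in the gas phase, counted from the complex of the two partners. The barrier comes to 15.7 kcal/mol, the reaction energy to -42.2 kcal/mol. The saddle point in numbers: C1-O5 2.41 Å (bond order 0.09), C10-O5 2.05 Å (bond order 0.33), H5-O6 1.69 Å (bond order 0.12), O5-H5 0.99 Å (bond order 0.75) and O5-O3 1.83 Å (bond order 0.51). At the saddle point the several forming and breaking bonds have come 22% of their way on the mean; its class, 120 steps computed alike, has a median of 28%, with eight of ten from 23% to 32%: this step lies at the lower edge of that span. These steps split at their median reaction energy, -52.6 kcal/mol: the more downhill half has its saddle points at a median of 27%, the other half at 29%: in this class the bonds have come less far at the saddle points of the more downhill steps; this step is of the less downhill half. Taken class by class, 87 classes computed alike: the classes' saddle points lie at a median of 27% in the third with the most downhill median reaction energies (-107.9 kcal/mol to -31.5 kcal/mol), 39% in the middle third, 51% in the third at the uphill end (-9.5 kcal/mol to +39.7 kcal/mol); this step's class, at -52.6 kcal/mol, belongs to the first third; for related steps textbooks know this direction, the more downhill the earlier the saddle point, as the Hammond postulate.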